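Look at what the forecaster was handed: `CC1C[CH:4](C)[C:8]1=O.[NH3:6]>>CC(C[CH2:4]C)[C:8](=O)[NH2:6]`. The forecaster thought of a ring opening, with ammonia attacking the ketone and a hydrogen moving to the released carbon in the same step. Partner A is `[NH3:6]`, which bears H6 and N6, and partner B is `CC1C[CH:4](C)[C:8]1=O`, which bears C4 and C8.

Now read the drawing with me. Partner B is a ring of four carbons. C8 carries the ketone oxygen, C4 is bonded to C8 and carries a methyl group, and a second methyl group stands on the other ring carbon bonded to C8. Which bonds have to change? C8-N6 forms and C4-H6 forms, while N6-H6 breaks and C4-C8 breaks. The ring is gone on the right, and you have an amide on an open carbon chain.

What would you make of that with only the structures in front of you? The forecaster reasoned that four bonds would be changing at once. It thought the hydrogen would have to travel from nitrogen to carbon over an awkward angle. Opening the four-membered ring should help by giving the departing carbon a driving force. Ammonia alone was thought to be a modest nucleophile. The forecaster concluded that moving the hydrogen to carbon would be the expensive part. The forecaster guessed one figure for the barrier from all this.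

And the shape? The forecaster expected the addition to C8 to be advanced, with C8-N6 close to a single bond yet somewhat long. It reasoned that N6-H6 would be substantially stretched because the hydrogen would have to reach a distant carbon. The forecaster concluded that the transition state would be late since the ring cleavage and the hydrogen transfer should both be far along.

So, how high is the climb? First the footing for every energy you will hear: the level is M06-2X/def2-TZVP//B3LYP-D3(BJ)/def2-SVP in the gas phase and the energies are given in electronic energy, unless something else is named; a barrier is counted from the complex of the two partners. The calculation gives a 60.4 kcal/mol barrier in electronic energy above the complex of the two partners at M06-2X/def2-TZVP//B3LYP-D3(BJ)/def2-SVP in the gas phase. The blind forecast of 47.0 kcal/mol for the barrier in electronic energy above the complex of the two partners at M06-2X/def2-TZVP//B3LYP-D3(BJ)/def2-SVP in the gas phase came out 13.4 kcal/mol too low.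

Where does that energy go? The calculation takes the saddle point apart into its two distorted partners: the 8.0 kcal/mol of electronic energy to distort partner A, the 53.7 kcal/mol of electronic energy to distort partner B and the electronic interaction energy of -14.0 kcal/mol between them add up to the barrier of 47.7 kcal/mol in electronic energy above the separated molecules at B3LYP-D3(BJ)/def2-SVP in the gas phase. The step as a whole carries a -31.8 kcal/mol reaction energy in electronic energy between the minima at the two ends of the path at M06-2X/def2-TZVP//B3LYP-D3(BJ)/def2-SVP in the gas phase.

Now go to the saddle point itself, a structure with a single imaginary frequency of 995i cm-1. Take the new bond to nitrogen. The product has C8-N6 at 1.37 Å at the product end of the path, and the saddle point has C8-N6 at 1.63 Å at the transition state. On this bond, the forecast of 1.56 Å for C8-N6 came out 0.07 Å too short, which counts as a hit.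

Next, the bond that the hydrogen leaves. You begin with N6-H6 at 1.02 Å at the reactant end of the path and reach N6-H6 at 1.11 Å at the transition state. The forecast of 1.28 Å for N6-H6 came out 0.17 Å too long.

What of the other two bonds? For the ring bond, compare C4-C8 at 1.53 Å at the reactant end of the path with C4-C8 at 2.24 Å at the transition state. The hydrogen's new bond to carbon shows C4-H6 at 1.74 Å next to C4-H6 at 1.10 Å at the product end of the path. Which bonds carry the motion of the saddle point's mode? Of the stretching of the four forming and breaking bonds in the imaginary mode, C4-H6 makes up 76%, and of the stretching of the four forming and breaking bonds in the imaginary mode, N6-H6 makes up 21%.

Electrons next. Charges are IAO charges and bond orders are Wiberg bond orders in the IAO basis, at B3LYP-D3(BJ)/def2-SVP. Look at the nitrogen and compare -0.71 e on N6 at the reactant end of the path with -0.45 e on N6 at the transition state. At the carbon receiving the hydrogen, set -0.15 e on C4 at the reactant end of the path beside -0.40 e on C4 at the transition state. Across the two molecules, partner A has given up 0.39 e of charge at the transition state, and partner B has taken up 0.39 e of charge at the transition state.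

What do the bond orders say at the saddle point? The bond order of C4-H6 at the transition state, 0.17, is smaller than that of C8-N6, 0.72. The bond order of N6-H6 at the transition state, 0.66, is larger than that of C4-C8, 0.33. How far has each bond come? C8-N6 has made 59% of its change in bond order at the transition state, and C4-C8 has made 65% of its change in bond order. C4-H6 has made 18% of its change in bond order, and N6-H6 has made 30% of its change in bond order. The four forming and breaking bonds have made 43% of their change in bond order on average. The blind forecast that the transition state would be late does not hold: this is a central transition state.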